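How high is the barrier to making the new bonds in `[CH:4]#[N+:1][CH2-:2].CC(=O)O[CH:5]=[CH2:8]>>CC(=O)O[C@@H:5]1[CH:4]=[N:1][CH2:2][CH2:8]1`, and what margin belongs on a further step of this class?

The step drawn here, read from left to right, is a 1,3-dipolar cycloaddition of a nitrile ylide to an alkene.

C4-C5 and C2-C8 have to be made, and C5-C8 drops to a single bond. In the nitrile ylide, C4 bears one hydrogen and is triply bonded to N1, which carries the formal positive charge. N1 is singly bonded to C2, a methylene carbon with the formal negative charge. The alkene is vinyl acetate: C5 bears one hydrogen and the acetate oxygen, and C8 is its methylene end. C4 meets C5 and C2 meets C8. The product has a five-membered ring with no formal charges, in which the triple bond of the ylide has become a carbon-nitrogen double bond and C5 is a stereocentre bearing the acetate oxygen.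

Both barriers start from the separated molecules; B3LYP-D3(BJ)/def2-SVP is the level of geometries, harmonic frequencies and energies alike; the gases are ideal, 1 atm each, 298.15 K; in this class two molecules meet at the saddle point. Three terms lead from the electronic barrier to the free energy of activation: zero-point energy, thermal enthalpy, and minus the temperature times the entropy, each as a change. In free energy the barrier of this step reads 17.7 kcal/mol, in electronic energy 4.8 kcal/mol: they differ by the correction, +12.9 kcal/mol. At the saddle point the two partners travel and tumble as one body; the free motion that is lost shows in the entropy term, +12.1 kcal/mol by itself. The corrections of 250 counted steps of the class have a median of +13.2 kcal/mol; four fifths lie from +12.6 kcal/mol to +13.9 kcal/mol; the step told here lies inside that range. Adding 13.2 kcal/mol to the electronic barrier of each of these steps gave the one in free energy to within 0.7 kcal/mol in at least four cases in five: the margin to keep. Tried on this step: 4.8 kcal/mol and 13.2 kcal/mol add up to 18.0 kcal/mol; the calculation gives 17.7 kcal/mol: 0.3 kcal/mol off, inside the margin.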